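Take the step as drawn, and read the structures with me: `CO[C:9](=[CH2:1])/[CH:8]=[CH:7]/COC/[CH:2]=[CH:6]/F>>CO[C:9]1=[CH:8][C@@H:7]2COC[C@@H:2]2[C@@H:6](F)[CH2:1]1`. What sits on the reacting atoms? C9 carries a methoxy group, and the methylene end C1 stands right beside it. C8, between C9 and C7, carries only a hydrogen. C6 carries a fluorine. C7 and C2 each carry one end of the tether, a methylene, an oxygen and a methylene, which links the two halves of the molecule.

What has to change? Two bonds form, C1-C6 and C7-C2. C1-C9, C8-C7 and C6-C2 each drop to a single bond, and C9-C8 rises to a double bond. In the drawn product you can count a six-membered carbon ring, and a five-membered ring that holds the tether's oxygen. The step drawn here, read from left to right, is an intramolecular Diels-Alder reaction.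

The saddle point and the minima on both sides were optimised at B3LYP-D3(BJ)/def2-SVP, and each other level you meet today is a single point on those geometries. The saddle point is cis: the two rings meet at a reacting carbon-carbon bond, and the two atoms on its carbons that lie in neither ring are on the same side of that bond.

So you have two open questions. How high is the barrier at the geometry's own level? And what do the other levels give on the same structures?

Unless something else is named, barriers are counted from the reactant at its lowest located minimum and given in electronic energy, in the gas phase, at B3LYP-D3(BJ)/def2-SVP. Start there: the calculation gives a barrier that comes to 26.1 kcal/mol in electronic energy above the reactant at its lowest located minimum at B3LYP-D3(BJ)/def2-SVP in the gas phase. For the two ends of the step you get a -40.3 kcal/mol reaction energy in electronic energy between the reactant and the product, each at its lowest located minimum at B3LYP-D3(BJ)/def2-SVP in the gas phase.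

Now keep those structures and take ωB97X-D/6-311+G(d,p). What is the barrier there? You find a barrier that comes to 31.4 kcal/mol in electronic energy above the reactant at its lowest located minimum at ωB97X-D/6-311+G(d,p)//B3LYP-D3(BJ)/def2-SVP in the gas phase. The two ends of the step come out with a -44.4 kcal/mol reaction energy in electronic energy between the reactant and the product, each at its lowest located minimum at ωB97X-D/6-311+G(d,p)//B3LYP-D3(BJ)/def2-SVP in the gas phase. And the shift against the geometry's own level? With B3LYP-D3(BJ)/def2-SVP as the reference, ωB97X-D/6-311+G(d,p)//B3LYP-D3(BJ)/def2-SVP gives a barrier, counted from the reactant at its lowest located minimum, that is 5.3 kcal/mol higher, in electronic energy in the gas phase.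

The third level is ωB97X-D/def2-TZVP. What do you read for the barrier now? On the same geometries you have a barrier that comes to 32.5 kcal/mol in electronic energy above the reactant at its lowest located minimum at ωB97X-D/def2-TZVP//B3LYP-D3(BJ)/def2-SVP in the gas phase. For the two ends of the step you have a -42.9 kcal/mol reaction energy in electronic energy between the reactant and the product, each at its lowest located minimum at ωB97X-D/def2-TZVP//B3LYP-D3(BJ)/def2-SVP in the gas phase. And the shift? With B3LYP-D3(BJ)/def2-SVP as the reference, ωB97X-D/def2-TZVP//B3LYP-D3(BJ)/def2-SVP gives a barrier, counted from the reactant at its lowest located minimum, that is 6.4 kcal/mol higher, in electronic energy in the gas phase.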